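Before any number is quoted, what do the drawings alone say? In `[O-:1][N+:3]#[C:5]C1CC1` the carbon C5 carries a cyclopropyl ring and is tied to N3, which bears the oxide O1. In `[CH2:4]=[C:6](C)F` the carbon C6 carries a fluorine and a methyl group, while C4 is a bare methylene end. The product `C[C@@:6]1(F)[CH2:4][O:1][N:3]=[C:5]1C1CC1` shows that C5-C6 forms and O1-C4 forms, so a ring closes, and C6-C4 drops to a single bond while N3-C5 drops from a triple to a double bond. The whole step is `C1CC1[C:5]#[N+:3][O-:1].C[C:6](F)=[CH2:4]>>C[C@:6]1(F)[C:5](C2CC2)=[N:3][O:1][CH2:4]1`.

How high would the climb be, judged by eye? The forecaster reasoned that the cyclopropyl group should help the dipole slightly. It thought that fluorine's lone pairs would polarise the alkene in a sense complementary to the two ends of the dipole, but this is probably mistaken, as they push electron density towards C4, which here meets the dipole's nucleophilic end, O1. It expected the quaternary centre next to the cyclopropyl group to cost a little, and it guessed a barrier typical of such additions to simple alkenes. For the reaction energy, the forecaster argued that trading the multiple bonds for two new single bonds should release a great deal, and that the fluorinated quaternary carbon would add to that.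

A barrier means nothing until its convention is fixed. Here energies are given in electronic energy at ωB97M-V/def2-TZVP//B3LYP-D3(BJ)/def2-SVP in the gas phase, unless something else is named, and a barrier is counted from the separated molecules. On that footing the saddle point stands at an 18.8 kcal/mol barrier in electronic energy above the separated molecules at ωB97M-V/def2-TZVP//B3LYP-D3(BJ)/def2-SVP in the gas phase. Concerning the height, the blind forecast of 13.0 kcal/mol for the barrier in electronic energy above the separated molecules at ωB97M-V/def2-TZVP//B3LYP-D3(BJ)/def2-SVP in the gas phase came out 5.8 kcal/mol too low. The product side lies at a -46.8 kcal/mol reaction energy in electronic energy between the separate, relaxed molecules of the two sides at ωB97M-V/def2-TZVP//B3LYP-D3(BJ)/def2-SVP in the gas phase. The blind forecast of -50.0 kcal/mol for the reaction energy in electronic energy between the separate, relaxed molecules of the two sides at ωB97M-V/def2-TZVP//B3LYP-D3(BJ)/def2-SVP in the gas phase came out 3.2 kcal/mol too low.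

Is the bare electronic number the one to quote? Zero-point energy is the vibrational energy that a molecule keeps even in its lowest state. With it included, going from electronic energy to electronic energy with zero-point energy at B3LYP-D3(BJ)/def2-SVP in the gas phase moves the barrier, counted from the separated molecules, by 0.7 kcal/mol, which counts as about the same. What does enthalpy do? In the calculation, going from electronic energy to enthalpy at B3LYP-D3(BJ)/def2-SVP in the gas phase moves the barrier, counted from the separated molecules, by 0.2 kcal/mol, which counts as about the same. Free energy is the next kind to ask about, and going from electronic energy to free energy (harmonic, 1 atm) at B3LYP-D3(BJ)/def2-SVP in the gas phase raises the barrier, counted from the separated molecules, by 13.4 kcal/mol. That yields a 32.2 kcal/mol barrier in free energy (harmonic, 1 atm) above the separated molecules at ωB97M-V/def2-TZVP//B3LYP-D3(BJ)/def2-SVP in the gas phase. How are the soft vibrations handled? Treated the other way, the same saddle point has a 32.6 kcal/mol barrier in free energy (low modes after Grimme, 1 atm) above the separated molecules at ωB97M-V/def2-TZVP//B3LYP-D3(BJ)/def2-SVP in the gas phase. Which standard state is meant? With the other one the result is a 30.7 kcal/mol barrier in free energy (low modes after Grimme, 1 M) above the separated molecules at ωB97M-V/def2-TZVP//B3LYP-D3(BJ)/def2-SVP in the gas phase.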